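Bonds to account for in `C[C:9](C)=[C:4]=O.C[C:1]#[CH:8]>>C[C:9]1(C)[C:4](=O)[C:1](C)=[CH:8]1`: C9-C8 forms and C4-C1 forms, C9-C4 drops to a single bond, and C1-C8 goes from the triple bond of the alkyne to the double bond of the ring. Nothing is cut outright; C9 and C4 stay bonded, as do C1 and C8. C4-C1 joins the carbonyl carbon to the carbon with the varied group, and C9-C8 joins the carbon with the two methyl groups to the carbon with the hydrogen. The atom labels mean the same thing in all four members.

The ketene `C[C:9](C)=[C:4]=O` is common to the whole series: C9 carries two methyl groups and C4 carries the oxygen. Only the alkyne changes. Its end carbon C8 carries a hydrogen in every member, and C1 carries the group that varies. The product is a ring of four carbons, drawn for the chloro member as `C[C:9]1(C)[CH:8]=[C:1](Cl)[C:4]1=O`. Reading round it from the carbonyl carbon C4: C1 with the varied group, then C8 with its hydrogen, then C9 with the two methyl groups, and back to C4. The varied group stands directly on a reacting atom, and in the product it stands on the ring carbon next to the carbonyl.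

The alkynes are `[CH:8]#[C:1]C` for the methyl member, `[CH:8]#[C:1]c1ccco1` for the 2-furyl member, `[CH:8]#[C:1]c1cccs1` for the 2-thienyl member and `[CH:8]#[C:1]Cl` for the chloro member. Grouped by the atom bonded to C1, three members have carbon there and the chloro member has chlorine. Within the three, the 2-furyl and 2-thienyl groups are both five-membered rings, joined through the ring carbon next to the heteroatom, which is oxygen in 2-furyl and sulfur in 2-thienyl. The methyl group is the one open group of the three.

Open questions. How high is the climb, and how much does it change when the group on C1 changes? How much energy comes out of the whole step? At the transition state, how far has each new bond come, and are the two equally far?

For the energies in these notes, energies are given in electronic energy at ωB97M-V/def2-TZVP//B3LYP-D3(BJ)/def2-SVP in the gas phase, unless something else is named, and a barrier is counted from the separated molecules. Now to the climbs themselves, in rising order of the barrier in electronic energy above the separated molecules at ωB97M-V/def2-TZVP//B3LYP-D3(BJ)/def2-SVP in the gas phase: the 2-furyl member, 29.0 kcal/mol, and the 2-thienyl member, 29.1 kcal/mol, and the methyl member, 29.3 kcal/mol, about the same; the chloro member, 31.0 kcal/mol. Across the series that is a range of 2.0 kcal/mol between the lowest and the highest value of the barrier in electronic energy above the separated molecules at ωB97M-V/def2-TZVP//B3LYP-D3(BJ)/def2-SVP in the gas phase in the series. The geometry level gives its own barriers, with a range of 1.2 kcal/mol between the lowest and the highest value of the barrier in electronic energy above the separated molecules at B3LYP-D3(BJ)/def2-SVP in the gas phase in the series.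

Next quantity, taken on its own: what does the whole step release in each member? In rising order of the reaction energy in electronic energy between the separate, relaxed molecules of the two sides at ωB97M-V/def2-TZVP//B3LYP-D3(BJ)/def2-SVP in the gas phase: the chloro member, -50.6 kcal/mol; the 2-furyl member, -46.7 kcal/mol; the 2-thienyl member, -45.5 kcal/mol; the methyl member, -43.0 kcal/mol.

Now the transition state. I need one measure for how far a bond has changed, and here the bond orders are of Wiberg's kind, in the IAO basis, at B3LYP-D3(BJ)/def2-SVP. Where does the saddle point stand on the path? The transition state is early in all four members.

How far has the pair of new bonds come in each member? The two forming bonds have made 40% of their change in bond order on average at the transition state of the methyl member, and the two forming bonds have made 36% of their change in bond order on average at the transition state of the 2-furyl member. Then the two forming bonds have made 37% of their change in bond order on average at the transition state of the 2-thienyl member, and the two forming bonds have made 33% of their change in bond order on average at the transition state of the chloro member.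

Which of the two new bonds has come further? Take the methyl member. C4-C1 is further along than C9-C8 at the transition state of the methyl member. Bond by bond, C4-C1 has covered 58% of the way to its product bond order at the transition state of the methyl member, and C9-C8 has covered 21% of the way to its product bond order. Now the one member with chlorine on C1. C4-C1 is further along than C9-C8 at the transition state of the chloro member. Its two bonds: C4-C1 has covered 49% of the way to its product bond order at the transition state of the chloro member, and C9-C8 has covered 16% of the way to its product bond order. The two ring groups remain, C4-C1 is further along than C9-C8 at the transition state of the 2-furyl member, and C4-C1 is further along than C9-C8 at the transition state of the 2-thienyl member.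

How long is C9-C8 at that point in each member? In rising order of the length of C9-C8 at the transition state: the methyl member, 2.71 Å, and the 2-thienyl member, 2.72 Å, about the same; the 2-furyl member, 2.76 Å; the chloro member, 2.91 Å.

Final question for these notes: how evenly do the two bonds change? The calculation has a synchronicity of 0.53 at the transition state of the methyl member and a synchronicity of 0.53 at the transition state of the 2-thienyl member. Next to these stand a synchronicity of 0.52 at the transition state of the 2-furyl member and a synchronicity of 0.50 at the transition state of the chloro member.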